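Groups on the reacting atoms, straight off the drawing: `C[C:1]1=[CH:9][CH2:7][C:2](=[O:8])[C@@H:5]1C>>C/[C:1]([CH:9]=[CH2:7])=[CH:5]/C.[C-:2]#[O+:8]`. On the left, C2 is the ketone carbon, double-bonded to O8, and its two ring neighbours are C7, a methylene, and C5, which carries a methyl group and one hydrogen. The step drawn here, read from left to right, is a cheletropic loss of carbon monoxide from a cyclic ketone to a diene. The left side is one molecule, a five-membered cyclic ketone with one carbon-carbon double bond in the ring. That double bond is C9-C1: C1 carries the other methyl group and is joined to C5, while C9 has one hydrogen and is joined to C7. The right side is two molecules: the open-chain diene, with C7 as its methylene end, and carbon monoxide, made of C2 and O8. C7-C2 breaks and C5-C2 breaks. Between the carbons of the diene, C9-C1 drops to a single bond, C7-C9 rises to a double bond and C1-C5 rises to a double bond. C2-O8 is drawn double in the ketone and triple in carbon monoxide, with a formal negative charge on C2 and a formal positive charge on O8. C5 is a stereocentre in the ketone and a double-bond carbon in the diene. All energies are electronic energies in the gas phase; the geometries come from B3LYP-D3(BJ)/def2-SVP and stay the same at both levels; a reaction energy is the difference between the separate, relaxed molecules of the two sides. This step's reaction energy reads 29.9 kcal/mol at B3LYP-D3(BJ)/def2-SVP and 23.5 kcal/mol at B3LYP-D3(BJ)/def2-TZVP: the reaction energy shifts by -6.4 kcal/mol. For this class (454 counted steps), the shift has a median of -6.3 kcal/mol, eight of ten from -6.9 kcal/mol to -5.6 kcal/mol; this step is among those counted and lies inside that span. As to a further step of the class, take 6.3 kcal/mol off its reaction energy at B3LYP-D3(BJ)/def2-SVP to estimate the one at B3LYP-D3(BJ)/def2-TZVP, give or take 0.7 kcal/mol (how far that span reaches from its median); such a margin covers the move from one level to the other and says nothing of the error left at the second. Applied to this step, the rule turns 29.9 kcal/mol into 23.6 kcal/mol (less 6.3 kcal/mol); the value computed at B3LYP-D3(BJ)/def2-TZVP is 23.5 kcal/mol, a gap of 0.1 kcal/mol, inside the margin.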